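Which groups sit on or next to the reacting atoms? The drawing has them: `F/[CH:9]=[CH:5]/[CH:1]=[CH2:6].C[N:2]=[O:4]>>C[N:2]1[C@@H:9](F)[CH:5]=[CH:1][CH2:6][O:4]1`.

As drawn, from left to right, this step is a hetero-Diels-Alder reaction of a diene with a heterodienophile.

What stands on the left? Two molecules. The diene `[CH2:6]=[CH:1]/[CH:5]=[CH:9]/F` is a chain of four carbons, C9, C5, C1 and C6. Fluorine sits on C9, at one end of the chain, and stands trans to C1 across the double bond between C9 and C5. The other end, C6, is a bare methylene end. The heterodienophile `C[N:2]=[O:4]` carries a methyl group on N2, and O4 is its other reacting atom.

What stands on the right? One molecule, `C[N:2]1[O:4][CH2:6][CH:1]=[CH:5][C@@H:9]1F`, a six-membered ring of N2, C9, C5, C1, C6 and O4. C9 is a stereocentre there, drawn with one configuration.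

Which bonds are new? Two bonds form: C9-N2 closes one side of the ring and C6-O4 closes the other.

Which double bonds are gone? C9-C5 drops to a single bond, C1-C6 drops to a single bond, and N2-O4 drops to a single bond. The one double bond of the right side lies elsewhere: C5-C1 rises to a double bond.

Geometries, harmonic frequencies and energies are all computed at B3LYP-D3(BJ)/def2-SVP in the gas phase; the class is one in which two molecules become one; a reaction energy here is the product side's energy less the reactant side's, taken between the separate, relaxed molecules of the two sides. A correction of +5.8 kcal/mol leads from this step's reaction energy of -40.5 kcal/mol in electronic energy to -34.7 kcal/mol with zero-point energy. The correction is a change in zero-point energy, the energy that every vibration keeps even at absolute zero: two molecules end as one, so free motion has turned into further vibrations, and the product side holds more zero-point energy. Class aside, over 22,029 computed steps in which two molecules become one, none larger than 28 non-hydrogen atoms, +4.5 kcal/mol is the median correction, and from +3.4 kcal/mol to +5.6 kcal/mol lie four in five; for a step whose class is not counted, that gives: electronic reaction energy plus 4.5 kcal/mol, margin 1.1 kcal/mol. That count is mostly of cycloadditions, though, and a whole class of any kind can lie outside its margin. Set apart as this class, 648 counted steps show a median correction of +5.0 kcal/mol, with +3.4 kcal/mol to +5.7 kcal/mol for four in five; the step told here stands over that range. For a further step of the class: add 5.0 kcal/mol to its electronic reaction energy to obtain the one with zero-point energy; margin 1.6 kcal/mol, that range's farthest reach from its median; what the margin covers is the correction's spread, not the error of a reaction energy. Worked on this step, the rule by the count of molecules gives -36.0 kcal/mol; computed: -34.7 kcal/mol; 1.3 kcal/mol apart, outside the count's margin of 1.1 kcal/mol. The class's rule yields -40.5 kcal/mol plus 5.0 kcal/mol, that is -35.5 kcal/mol, and leaves 0.8 kcal/mol to the computed -34.7 kcal/mol: inside the class's margin of 1.6 kcal/mol; on this step the class's rule is the closer of the two; a step beyond the end of the class's range that lies nearer the median can still lie inside the class's margin, which is that range's longer side.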